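The question is which bonds change in the reaction `C/[N+:2]([O-:5])=[CH:9]/c1cccc(Cl)c1.C1[CH:6]=[CH:1]1>>C[N:2]1[O:5][C@H:1]2C[C@H:6]2[C@@H:9]1c1cccc(Cl)c1`, and how high the barrier of this step is.

On the nitrone, N2 carries a methyl group and a formal positive charge, O5 is bonded to N2 alone and carries a formal negative charge, and C9 holds one hydrogen and a phenyl ring with chlorine in a meta position. The chlorine stands on that ring and on none of the reacting atoms. In cyclopropene, C1 and C6 are joined by the double bond, each holds one hydrogen, and both are bonded to the methylene carbon of the ring, so the two alkene carbons carry the same groups. The atoms O5, N2 and C9 form a chain, with C9-N2 drawn as a double bond, and the two ends of that chain are O5 and C9.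

The product shows where those ends go: O5 is bonded to C1, and C9 is bonded to C6. So two bonds form, C9-C6 and O5-C1. C9-N2 drops to a single bond, and C6-C1 drops to a single bond. Both formal charges are gone in the product as drawn. The methyl group stays on N2, the chlorinated phenyl ring stays on C9, and C1, C6 and C9 each keep their hydrogen. The product has a five-membered ring of N2, O5, C1, C6 and C9, and this ring shares two carbons, C1 and C6, with a three-membered ring that still holds the methylene carbon.

At the saddle point of this step the reacting atoms form a ring of five atoms, and the shape is endo. How high is the barrier to reach it?

Energies are electronic, at B3LYP-D3(BJ)/def2-SVP; the barrier is counted from the complex of the two partners; each number in a solvent rests on single points at the gas-phase geometries and is set against the gas phase; 0.5 kcal/mol or less counts as about the same. For this step the calculation gives a barrier of 11.8 kcal/mol in the gas phase. In the conductor-like model acetonitrile raises the barrier by 1.2 kcal/mol and toluene raises it by 0.7 kcal/mol. In SMD acetonitrile raises the barrier by 1.2 kcal/mol and toluene raises it by 0.9 kcal/mol. The conductor-like model and SMD lie within 0.5 kcal/mol of each other in the barrier, for each solvent. Charges are IAO charges. The labelled atoms are N2, O5 and C9 of the nitrone and C1 and C6 of cyclopropene, and at them C9-C6 forms, O5-C1 forms, C9-N2 drops to a single bond and C6-C1 drops to a single bond. The labelled atoms bear 0.22 e less charge, whatever its sign, at the transition state than at the reactant end of the path. In every 100 steps computed alike whose labelled atoms bear over 0.10 e less charge, signs aside, at the transition state, acetonitrile in the conductor-like model lowers the barrier in 31, raises it in 33 and leaves it about the same in 36: this step belongs to the 33 with the higher barrier; in SMD acetonitrile raises this step's barrier.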